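Which bonds have to be made and broken between the labelled atoms of `CC(C)Oc1cc[n:1][c:8]([N:3]=[N+:5]=[N-:2])c1>>CC(C)Oc1cc[n:1]2[c:8](c1)[n:3][n:5][n:2]2`, and what barrier does the step carry? As drawn, from left to right, this step is an azide-tetrazole ring closure.

One new bond has to be made, N1-N2, and no bond is broken. C8-N3, drawn as a single bond in the reactant, gains double-bond character, while N3-N5, drawn there as a double bond, loses double-bond character. N5-N2 is also among the bonds that change; in the reactant it is drawn as a double bond between the positively charged N5 and the negatively charged N2.

The reactant is a pyridine with two substituents. Its ring nitrogen, N1, carries no substituent and is bonded to two ring carbons, one of them C8. C8 bears the azide group through N3, and the azide chain runs from N3 through the central N5 to the terminal N2, which has no other neighbour. The second substituent is an isopropoxy group, joined through its oxygen to the ring carbon opposite N1. A single ring carbon bearing a hydrogen separates that carbon from C8. N1 is bonded to C8 and the chain ends at N2, so a link between N1 and N2 closes a ring.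

The product carries no formal charges as drawn. What is new in it is a five-membered ring of four nitrogens and one carbon, fused to the six-membered pyridine ring. N1 now bears N2 as its third neighbour, and N2 is bonded to N1 and N5.

Both barriers are electronic energies in the gas phase, counted from the reactant at its lowest located minimum, on geometries from B3LYP-D3(BJ)/def2-SVP. The barrier of this step: 20.0 kcal/mol at B3LYP-D3(BJ)/def2-SVP; 19.5 kcal/mol at ωB97M-V/def2-TZVP; the move, -0.5 kcal/mol. For that change the class's median is -0.4 kcal/mol over 355 steps computed alike; eight of ten lie between -1.0 kcal/mol and +0.8 kcal/mol; this step lies inside that span. A small median move, -0.4 kcal/mol: on a next step of this class computed alike allow for 1.2 kcal/mol around the barrier at B3LYP-D3(BJ)/def2-SVP with the median added: so near the sum came to the barrier at ωB97M-V/def2-TZVP in eight of ten or more of these steps. This step's own sum, 19.6 kcal/mol, misses its barrier at ωB97M-V/def2-TZVP by 0.1 kcal/mol: within the allowance.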